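When `[Cl:5][C:2][CH2:4]C1CC1` moves a hydrogen across to its chlorine-bearing carbon, which alkene do we get, the Z-alkene or the E-alkene?

Let us draw the structure and read it slowly. C2 carries the chlorine Cl5 and one carbon neighbour, C4, and it has no hydrogen at all. C4 carries two hydrogens, one of which we label H4, and a three-membered ring. What has to happen? C2 has to receive a hydrogen, and C4 has to give one up to its neighbour.

Now we write the change with labels on the reacting atoms, once for each product. One arrow gives `C1CC1[CH2:4][C:2][Cl:5]>>C1CC1/[CH:4]=[CH:2]\[Cl:5]`. The other gives `Cl[C:2][CH2:4]C1CC1>>Cl/[CH:2]=[CH:4]/C1CC1`. Both arrows tell us the same thing about the bonds. H4-C2 forms, H4-C4 breaks, and C4-C2 rises to a double bond. In the product C2 carries Cl5, the former H4 and C4, while C4 carries its remaining hydrogen, the ring and C2.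

The fork lies in the geometry of the double bond alone, then. On one side stands `Cl/C=C\C1CC1`, with the chlorine and the ring on the same side of the double bond. On the other stands `Cl/C=C/C1CC1`, with the two on opposite sides. Same atoms, same bond changes, two different alkenes.

So we have three questions on the board. How far has the hydrogen travelled at each transition state? How high is each barrier? And where do the two saddle points differ?

One convention goes up before we look at any bond: the bond orders are of Wiberg's kind, in the IAO basis and the charges are IAO charges, at B3LYP-D3(BJ)/def2-SVP. Two distances carry the motion, H4-C4 and H4-C2, and we write down both for each path.

We take the Z-alkene path and watch H4 on its way from C4 to C2. The optimised saddle point has lengths of 1.38 Å for H4-C2 and 1.27 Å for H4-C4 at the Z-alkene transition state. The E-alkene path carries the same hydrogen between the same two carbons, and its saddle point comes with lengths of 1.34 Å for H4-C2 and 1.29 Å for H4-C4 at the E-alkene transition state. Where on the path do these structures stand? The transition state is central in both paths.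

Now for the heights, and the convention for energies has to go on the board. Unless something else is named, barriers are counted from the reactant at its lowest located minimum and given in electronic energy, in the gas phase, at ωB97M-V/def2-TZVP//B3LYP-D3(BJ)/def2-SVP. With that written down, we set the two paths beside each other: the barrier in electronic energy above the reactant at its lowest located minimum at ωB97M-V/def2-TZVP//B3LYP-D3(BJ)/def2-SVP in the gas phase on the Z-alkene path, 6.7 kcal/mol, and that on the E-alkene path, 7.2 kcal/mol, are about the same. How wide is that gap? The barrier in electronic energy above the reactant at its lowest located minimum at ωB97M-V/def2-TZVP//B3LYP-D3(BJ)/def2-SVP in the gas phase of the E-alkene path and that of the Z-alkene path lie 0.5 kcal/mol apart, which counts as about the same. Can we name one path over the other at this point? The Z-alkene path and the E-alkene path lie too close to name a winner.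

Then we turn back to the structures and ask where the two saddle points part company. We begin with H4 arriving at C2: H4-C2 at the E-alkene transition state, 1.34 Å, is shorter than that bond at the Z-alkene transition state, 1.38 Å. And the atom H4 itself, with the bond it leaves? The two paths are about the same in the H4-C4 distance and the charge on H4, all at the transition state.

Next come the two carbons that exchange the hydrogen. For the carbon that gives it up, the charge on C4 at the Z-alkene transition state, -0.14 e, is more negative than that at the E-alkene transition state, -0.11 e. For the carbon that takes it, the charge on C2 at the Z-alkene transition state, -0.26 e, is more positive than that at the E-alkene transition state, -0.29 e.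

The two alkenes at the far end of the arrows are a separate question from the saddle points. How do they compare with each other? The reaction energy in electronic energy between the reactant and the product, each at its lowest located minimum at ωB97M-V/def2-TZVP//B3LYP-D3(BJ)/def2-SVP in the gas phase on the Z-alkene path, -60.2 kcal/mol, is lower than that on the E-alkene path, -58.4 kcal/mol.

Last on the board, the same two paths once again: the barrier in electronic energy above the reactant at its lowest located minimum at B3LYP-D3(BJ)/def2-SVP in the gas phase on the Z-alkene path, 7.0 kcal/mol, is lower than that on the E-alkene path, 8.3 kcal/mol.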